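`C/[C:6]([N:3](C)[CH3:8])=[NH+:9]/[N-:5]N`

Student: A methyl group moves from one nitrogen to another in this molecule; how do I follow that move along its path?

Tutor: Begin with the bonds. C8-N5 forms and C8-N3 breaks, and that is the whole list of bonds made and lost. C8 is a methyl carbon, so what travels is a methyl group. Here is the reaction with labels on the reacting atoms: `C/[C:6]([N:3](C)[CH3:8])=[NH+:9]/[N-:5]N>>C/[C:6](=[N:3]\C)[NH:9][N:5](N)[CH3:8]`.

Now read the reactant, `C/[C:6]([N:3](C)[CH3:8])=[NH+:9]/[N-:5]N`. N3 is an amine nitrogen that carries two methyl groups, one of them C8, and it is bonded to C6. C6 also bears a methyl group of its own and is drawn with a double bond to N9. N9 has one hydrogen and a formal positive charge. Its neighbour N5 has a formal negative charge and carries an amino group. The chain that links the two ends of the transfer is therefore N3, C6, N9, N5.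

In the product, `C/[C:6](=[N:3]\C)[NH:9][N:5](N)[CH3:8]`, C8 sits on N5, and both formal charges are gone. The drawing also moves the double bond. C6-N3 rises to a double bond. N9-C6 drops to a single bond. N9 keeps its hydrogen throughout.

That leaves questions which the drawings alone leave open. How high is the climb? Where on the path does the transition state lie? How do the distances from C8 to its two nitrogens stand at points along the way?

Two conventions are needed for the answers. On bonding, bond orders are Wiberg bond orders in the IAO basis. On energies, what follows is electronic energy at B3LYP-D3(BJ)/def2-SVP in the gas phase wherever nothing else is named, with each barrier counted from the minimum at the reactant end of the path.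

Start near the reactant end and look at the methyl carbon between N3 and N5. In the calculation, at 23% of the stretch of the path in which the bonds change the electronic energy at B3LYP-D3(BJ)/def2-SVP in the gas phase is 42.4 kcal/mol above the minimum at the reactant end of the path, with C8-N5 at 2.32 Å (bond order 0.20), C8-N3 at 1.85 Å (0.72).

Next comes the top of the profile. On its position, the transition state comes at 41% of the stretch of the path in which the bonds change, and judged by how far the bond changes have come, the transition state is central. At this top the computed path has a barrier of 48.7 kcal/mol in electronic energy above the minimum at the reactant end of the path at B3LYP-D3(BJ)/def2-SVP in the gas phase. A single-point energy on the same geometries yields a barrier of 50.0 kcal/mol in electronic energy above the minimum at the reactant end of the path at ωB97M-V/def2-TZVP//B3LYP-D3(BJ)/def2-SVP in the gas phase.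

What about the pace of each of the two bonds to C8? For the bond to the old nitrogen, C8-N3 reaches half of its change at 38% of the stretch of the path in which the bonds change. For the bond to the new nitrogen, C8-N5 reaches half of its change at 48% of that stretch. As for the shape of the whole journey, the path has a single stage.

Finally go almost to the product end and look once again at C8 and its two nitrogen neighbours, asking what remains of the old contact and what the new one has become. There, at 97% of the stretch of the path in which the bonds change the electronic energy at B3LYP-D3(BJ)/def2-SVP in the gas phase is 12.0 kcal/mol above the minimum at the reactant end of the path, with C8-N5 at 1.63 Å (bond order 0.92), C8-N3 at 2.44 Å (0.04).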